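`CC(C)(C)[C:5]1=[C:2](C)[CH2:7][N:4]=[N:6][CH2:9]1`

The bonds that have to break are C9-N6 and C7-N4, and every bond that has to be made is a further bond between atoms already joined on the left: `CC(C)(C)[C:5]1=[C:2](C)[CH2:7][N:4]=[N:6][CH2:9]1>>CC(C)(C)[C:5]([C:2](C)=[CH2:7])=[CH2:9].[N:6]#[N:4]`.

The step drawn here, read from left to right, is a retro-Diels-Alder loss of dinitrogen from a 3,6-dihydropyridazine to a diene.

What is the molecule on the left? It is a ring of six atoms, four of them carbon and two nitrogen. Read round, the ring runs C5, C2, C7, N4, N6, C9 and back to C5. A double bond joins C5 to C2, and a second double bond joins N4 to N6.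

What stands on the reacting atoms? C5 carries a tert-butyl group and C2 a methyl group. C7 and C9 are methylene carbons, each with two hydrogens, and each is bonded to one ring nitrogen.

Which molecules stand on the right? N4 and N6 make up dinitrogen, and N4-N6 rises to a triple bond. The four carbons form an open chain, C9, C5, C2, C7, with C9 and C7 as its methylene ends. This chain is the diene: C9-C5 rises to a double bond, C2-C7 rises to a double bond, and C5-C2 drops to a single bond.

One set of geometries, optimised at B3LYP-D3(BJ)/def2-SVP, serves both levels; electronic energies in the gas phase are used throughout; reaction energies are differences between the separate, relaxed molecules of the two sides.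

For this step the calculation gives a reaction energy of -37.4 kcal/mol at M06-2X/def2-TZVP and of -36.4 kcal/mol at ωB97M-V/def2-TZVP; that is a shift of +1.0 kcal/mol.

Within the class, over 345 counted steps, shifts run from +0.6 kcal/mol to +1.8 kcal/mol in eight cases of ten, with a median of +1.1 kcal/mol; this step, one of those counted, lies inside that span.

On a further step of the class, its reaction energy at M06-2X/def2-TZVP plus 1.1 kcal/mol stands for the one at ωB97M-V/def2-TZVP; the margin is 0.7 kcal/mol, as far as that span reaches from the median; it is the shift's spread that the margin measures: how near either level comes to the true value is another matter.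

Worked on this step, -37.4 kcal/mol plus 1.1 kcal/mol makes -36.3 kcal/mol, where ωB97M-V/def2-TZVP gives -36.4 kcal/mol; the difference, 0.1 kcal/mol, is inside the margin.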